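In `CCC/C(C)=[C:5]1\[CH2:6][C:1](=O)[O:9]1>>CCCC(C)=[C:5]=[O:9].O=[C:1]=[CH2:6]`, the bonds that have to break are C5-C6 and C1-O9, and what has to be made is a second bond within each of the pairs O9-C5 and C6-C1.

As drawn, from left to right, this step is a [2+2] cycloreversion of a 4-alkylidene beta-lactone to two ketenes.

What sits at these atoms in the reactant? The molecule `CCC/C(C)=[C:5]1\[CH2:6][C:1](=O)[O:9]1` is a four-membered ring, running C5, C6, C1, O9 and back to C5, and the two breaking bonds, C5-C6 and C1-O9, share no atom. C1 is the carbonyl carbon of the lactone and carries the exocyclic oxygen. C6 is a methylene carbon between C1 and C5. C5 carries an exocyclic double bond to a carbon bearing a methyl group and a propyl group.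

Which two molecules come away? One holds C5, O9 and the carbon with the methyl and propyl groups: this is `CCCC(C)=[C:5]=[O:9]`, the ketene with C5 as its central carbon. The other holds C1, C6 and the carbonyl oxygen: this is `[CH2:6]=[C:1]=O`, the ketene with C1 as its central carbon and C6 as its methylene end.

Barriers are told in electronic energy, at B3LYP-D3(BJ)/def2-SVP; nothing was optimised in a solvent model: the gas-phase geometries are kept, and the energy in such a model is computed on them as they are; barriers are heights above the reactant at its lowest located minimum.

For this step the calculation gives a barrier of 52.0 kcal/mol in the gas phase and of 49.4 kcal/mol in a conductor-like polarizable continuum model of toluene, and the shift is -2.6 kcal/mol.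

Looking at all 55 counted steps of this class, a median shift of -2.5 kcal/mol is found, and a span of -3.6 kcal/mol to -1.5 kcal/mol for eight of ten; this step belongs to those counted and lies within that span.

With a further step of the class in view, its barrier in the gas phase less 2.5 kcal/mol stands for the one in the conductor-like model of toluene; the margin that goes with the estimate is 1.1 kcal/mol, the farthest that the span runs from its median; no error of a continuum model is in that margin, only the spread of the shift.

Worked through for this step, 52.0 kcal/mol less 2.5 kcal/mol equals 49.5 kcal/mol, beside 49.4 kcal/mol computed in the conductor-like model of toluene, a distance of 0.1 kcal/mol, inside the margin; had nothing been taken off, 2.6 kcal/mol would lie between the two.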